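When the two reacting carbons of each molecule meet, which of the new bonds is actually being made at the saddle point? The step as drawn: `O=[C:5]=[C:9](F)F.FC(F)(F)C[C:4]#[CH:7]>>O=[C:5]1[C:9](F)(F)[C:4](CC(F)(F)F)=[CH:7]1`. As drawn, from left to right, this step is a [2+2] cycloaddition of a ketene with an alkyne to a cyclobutenone. Partner A is `O=[C:5]=[C:9](F)F`, which bears C5 and C9, and partner B is `[CH:7]#[C:4]CC(F)(F)F`, which bears C4 and C7.

Start with the drawing. C5 carries the oxygen and is double-bonded to C9, and C9 carries two fluorines. C7 is the alkyne end and bears a hydrogen; C4 bears a methylene, and that methylene carries the trifluoromethyl group. Two bonds form, C9-C4 and C5-C7. C9-C5 drops to a single bond, and the triple bond C7-C4 ends up double. The product ring has four members. Open points for later: do the two new bonds grow in step? Where on the path does the saddle point lie? Which frontier-orbital pairing sits closer, and which partner pays for the bending?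

Geometry comes first. The optimised structure has lengths of 2.79 Å for C9-C4 and 1.92 Å for C5-C7 at the transition state. For comparison, the finished ring has C9-C4 measuring 1.52 Å at the product end of the path and C5-C7 measuring 1.50 Å.

Next, how far has each bond come? A note on the scale: the bond orders are of Wiberg's kind, in the IAO basis, at B3LYP-D3(BJ)/def2-SVP. C9-C4 has covered 10% of the way to its product bond order at the transition state, and C5-C7 has covered 37% of the way to its product bond order. Along the path C9-C4 lags behind C5-C7. The path runs in two stages through a single transition state, with no minimum between them. For the position on the path, on average the two forming bonds stand at 23% of their change in bond order at the transition state, and this is an early transition state. What moves across the saddle? The structure has a single imaginary frequency of 367i cm-1, and of the stretching of the two forming bonds in the imaginary mode, C5-C7 makes up 97%.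

Now the energies. The level is ωB97M-V/def2-TZVP//B3LYP-D3(BJ)/def2-SVP in the gas phase, the energies are given in electronic energy and a barrier is counted from the separated molecules, unless something else is named. Looking at the frontier orbitals in both directions, the gap from the HOMO of partner A to the LUMO of partner B at B3LYP-D3(BJ)/def2-SVP, 7.1 eV, is larger than the gap from the HOMO of partner B to the LUMO of partner A at B3LYP-D3(BJ)/def2-SVP, 5.2 eV. Then the cost of bending each partner into shape: the electronic distortion energy of partner A at B3LYP-D3(BJ)/def2-SVP in the gas phase, 14.2 kcal/mol, is larger than that of partner B, 3.6 kcal/mol. Against that stands an electronic interaction energy of -13.6 kcal/mol between the two distorted partners at the transition state at B3LYP-D3(BJ)/def2-SVP in the gas phase.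

How high is the pass, then? In the calculation the step has to clear a 10.3 kcal/mol barrier at ωB97M-V/def2-TZVP//B3LYP-D3(BJ)/def2-SVP in the gas phase, in electronic energy, above the separated molecules. And where does it end? The computed end point is a reaction energy of -73.6 kcal/mol at ωB97M-V/def2-TZVP//B3LYP-D3(BJ)/def2-SVP in the gas phase, in electronic energy, between the separate, relaxed molecules of the two sides.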